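Which groups stand on the reacting atoms of `C[C@@H:2]1[C:8](=O)[CH:4]=[C:9]1c1ccccc1Cl>>C/[CH:2]=[C:9](\c1ccccc1Cl)[CH:4]=[C:8]=O`? The reactant is a four-membered ring of the carbons C2, C8, C4 and C9. C2 carries a methyl group and one hydrogen, and it is drawn as a stereocentre. Next to it stands C8, the carbonyl carbon, which bears its oxygen through a double bond and has no other substituent. C4 carries one hydrogen and is joined to C9 by the ring's double bond. C9 carries an ortho-chlorophenyl group, and its remaining ring bond goes to C2.

Which bonds change on the way to the product? The product is an open chain, and the ring is gone. C8-C2 breaks. C8-C4 rises to a double bond, so C8 ends with double bonds to both C4 and its oxygen. C9-C2 rises to a double bond. C4-C9 drops to a single bond. The four carbons stay linked as a chain running from C2 through C9 and C4 to C8. Outside the benzene ring, the reactant as drawn has one carbon-carbon double bond and the carbonyl group, and the product has two carbon-carbon double bonds and the carbonyl group.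

Where do the groups end up? The ortho-chlorophenyl group stays on C9, the hydrogen stays on C4, and the oxygen stays on C8. C2 keeps its methyl group and its hydrogen, is no longer a stereocentre, and is drawn with a fixed geometry about its new double bond to C9. No substituent passes from one carbon to another, and one molecule gives one molecule.

How high is the barrier to this ring opening?

Energies are electronic, at B3LYP-D3(BJ)/def2-SVP; the barrier is counted from the minimum at the reactant end of the path; each number in a solvent rests on single points at the gas-phase geometries and is set against the gas phase; 0.5 kcal/mol or less counts as about the same. The calculation gives this ring opening a barrier of 25.2 kcal/mol in the gas phase.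

In the conductor-like model acetonitrile raises the barrier by 1.8 kcal/mol and toluene raises it by 1.0 kcal/mol. In SMD acetonitrile raises the barrier by 2.1 kcal/mol and toluene raises it by 1.4 kcal/mol. Which of the two continuum models is used, the conductor-like one or SMD, moves the barrier by no more than 0.5 kcal/mol for either solvent.

The charges are IAO charges. The labelled atoms are C2, C4, C8 and C9, the atoms of the ring bearing the carbonyl group in the reactant as drawn: C8-C2 breaks, C8-C4 rises to a double bond, C9-C2 rises to a double bond, and C4-C9 drops to a single bond. At the transition state the labelled atoms bear 0.15 e more charge, signs aside, than at the reactant end of the path. Of every 100 steps computed alike whose labelled atoms bear over 0.10 e more charge, signs aside, at the transition state, acetonitrile in the conductor-like model lowers the barrier in 64, leaves it about the same in 21 and raises it in 15: this step is one of the 15 with the higher barrier; in SMD acetonitrile raises this step's barrier.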